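What does it do to the barrier of this ring closure when the trifluoromethoxy group on the alkyne's side chain is exchanged for a trifluoromethyl group?

Let us begin with the drawing, `c1ccc([C:6]#[N+:3][CH2-:2])cc1.FC(F)(F)OC[C:8]#[CH:1]>>FC(F)(F)OC[C:8]1=[CH:1][C:6](c2ccccc2)=[N:3][CH2:2]1`. Two bonds form, C6-C1 and C2-C8. C6 carries the phenyl ring, C2 is a methylene end, and C1 bears one hydrogen. C8 carries a methylene, and on that methylene sits the varied group: trifluoromethoxy here, trifluoromethyl in the other member, whose alkyne is `[CH:1]#[C:8]CC(F)(F)F`. The varied group stands on no reacting atom, and one methylene lies between it and C8.

From these structures the forecaster reasoned that the alkyne's readiness to accept electron density would set the barrier. It thought that both groups would act on the alkyne only through the saturated methylene. The forecaster judged both groups to be strong sigma acceptors of closely similar strength. It expected a slightly stronger pull from the ether oxygen on the methylene. The forecaster concluded that these effects would largely cancel, and that the two barriers should come out about the same. It expected the trifluoromethoxy member to be marginally more reactive, with a small gap between the two.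

The level is ωB97M-V/def2-TZVP//B3LYP-D3(BJ)/def2-SVP in the gas phase and the energies are given in electronic energy, unless something else is named; a barrier is counted from the separated molecules. As for the two barriers, the blind forecast that the two barriers would come out about the same does not hold: the barrier in electronic energy above the separated molecules at ωB97M-V/def2-TZVP//B3LYP-D3(BJ)/def2-SVP in the gas phase for the trifluoromethoxy member, 5.4 kcal/mol, is lower than that for the trifluoromethyl member, 7.4 kcal/mol. The size of the gap: the blind forecast of 0.6 kcal/mol for the gap between the two barriers in electronic energy above the separated molecules at ωB97M-V/def2-TZVP//B3LYP-D3(BJ)/def2-SVP in the gas phase came out 1.4 kcal/mol too small. In the calculation, the barrier in electronic energy above the separated molecules at ωB97M-V/def2-TZVP//B3LYP-D3(BJ)/def2-SVP in the gas phase of the trifluoromethoxy member lies 2.0 kcal/mol below that of the trifluoromethyl member.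

Now for the two transition states, one new bond at a time. The varied group hangs on the methylene at C8. The bond to ask about next is C2-C8. The optimised structures show that C2-C8 at the transition state of the trifluoromethoxy member, 2.64 Å, is longer than that bond at the transition state of the trifluoromethyl member, 2.55 Å. For the other new bond, C6-C1 at the transition state of the trifluoromethyl member, 2.44 Å, is longer than that bond at the transition state of the trifluoromethoxy member, 2.40 Å. Within each member, C2-C8 at the transition state of the trifluoromethoxy member, 2.64 Å, is longer than C6-C1, 2.40 Å, and C6-C1 at the transition state of the trifluoromethyl member, 2.44 Å, is shorter than C2-C8, 2.55 Å.

The bond orders are of Wiberg's kind, in the IAO basis, at B3LYP-D3(BJ)/def2-SVP. The mean share of their change in bond order that the two forming bonds have made at the transition state of the trifluoromethyl member, 18%, and that at the transition state of the trifluoromethoxy member, 17%, are about the same, and the transition state is early in both members. On how evenly the two new bonds change, the synchronicity at the transition state of the trifluoromethoxy member, 0.90, is smaller than that at the transition state of the trifluoromethyl member, 1.00. C2-C8 and C6-C1 are about equally far along at the transition state of the trifluoromethyl member. The step ends in the ring product of each member, and there the reaction energy in electronic energy between the separate, relaxed molecules of the two sides at ωB97M-V/def2-TZVP//B3LYP-D3(BJ)/def2-SVP in the gas phase for the trifluoromethyl member, -97.9 kcal/mol, is higher than that for the trifluoromethoxy member, -99.1 kcal/mol.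

Does the C2-C8 distance at the transition state go along with the barrier here?

In this pair the lower barrier in electronic energy above the separated molecules at ωB97M-V/def2-TZVP//B3LYP-D3(BJ)/def2-SVP in the gas phase goes with the longer C2-C8 distance at the transition state.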